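The 2-fluorophenyl member: `C[C:2](C)([S@@+:4](c1ccccc1F)[CH2-:8])[CH3:5]>>Fc1ccccc1[S:4][CH3:8].C[C:2](C)=[CH2:5]`. The 4-cyanophenyl member: `C[C:2](C)([S@@+:4](c1ccc(C#N)cc1)[CH2-:8])[CH3:5]>>N#Cc1ccc([S:4][CH3:8])cc1.C[C:2](C)=[CH2:5]`.

One class holds both reactions shown: taken from left to right as drawn, either one is an alpha',beta elimination of a free sulfonium ylide over five centres, the ylide carbon taking the beta hydrogen, giving an alkene and a sulfide.

The single change between the two structures is the substituent on the aryl ring at S4: a fluorine in the 2-fluorophenyl member, a cyano group in the 4-cyanophenyl member. On the left of each reaction stands one molecule, with S4 positively charged and bonded to the aryl ring, to the negatively charged methylene carbon C8 and to C2 of a tert-butyl group. C5 is one of the three methyl carbons on C2, and H5 is one of the hydrogens on C5. On the right stand two molecules: an aryl methyl sulfide, in which C8 is now a methyl carbon on S4, and an alkene with C2 and C5 as its double-bonded carbons. In both members the right-hand side has the new bond H5-C8; H5-C5 and C2-S4 are gone, and C5-C2 rises to a double bond. The aryl ring sits directly on S4, an atom whose bonds change, on the left, and on S4 of the sulfide on the right. In the 2-fluorophenyl member the fluorine is on the ring carbon next to the one bonded to S4. In the 4-cyanophenyl member the cyano group is further off, on the ring carbon opposite that one.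

For both members the reaction energy is taken between the separate, relaxed molecules of the two sides, right-hand side less left-hand side; the reaction energies compared are electronic ones, for the gas phase; the same structures, those optimised at B3LYP-D3(BJ)/def2-SVP, are used at both levels; two reaction energies within 1.0 kcal/mol of each other are too close to call; otherwise the more negative one is named as the lower.

Taken at B3LYP/def2-SVP, the reaction energy is -42.5 kcal/mol in the 2-fluorophenyl member's case and -44.8 kcal/mol in the 4-cyanophenyl member's, so that the 4-cyanophenyl member lies 2.3 kcal/mol lower.

The 2-fluorophenyl member has a reaction energy of -31.9 kcal/mol at B3LYP-D3(BJ)/def2-SVP, the 4-cyanophenyl member one of -34.2 kcal/mol: a difference of 2.3 kcal/mol, and the 4-cyanophenyl member lies lower.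

The difference, the 4-cyanophenyl member's reaction energy less the 2-fluorophenyl member's, is what a formal exchange would cost or give: the 4-cyanophenyl member's reaction forwards together with the 2-fluorophenyl member's backwards.

As the level changes, the 2-fluorophenyl member's reaction energy shifts by +10.6 kcal/mol, the 4-cyanophenyl member's by +10.6 kcal/mol: the difference stays at -2.3 kcal/mol, the same to the tenth.

For 45 counted pairs from 38 reactions of the class, 0.6 kcal/mol is the median size of a difference's change, 9.6 kcal/mol that of a reaction energy's shift; in eight pairs out of ten the change is 1.4 kcal/mol or less; for the 35 pairs that can be ranked at B3LYP/def2-SVP, the ranking at B3LYP-D3(BJ)/def2-SVP is the same in 32, reversed in none and too close to call in 3; this pair is one of the pairs counted for the class.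

If a pair is a new one of this class, carry the difference at B3LYP/def2-SVP over unchanged; eight times out of ten the difference at B3LYP-D3(BJ)/def2-SVP lies within 1.4 kcal/mol of that; in 32 of the 35 ranked pairs the lower member stays the same; single reaction energies are shifted at least twice as much, 9.6 kcal/mol against 0.6 kcal/mol in the median; what is measured is the change of level, not the error of either level.

The rule holds exactly here: the difference is the same to the tenth at both settings; and the 4-cyanophenyl member keeps the lower reaction energy from B3LYP/def2-SVP to B3LYP-D3(BJ)/def2-SVP.

How often such an estimate holds was counted on some computed cases of the class; for further cases it may hold less often.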